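Two bonds have to be made in `O[CH:4]=[O:9].N/[N:2]=[CH:7]/N>>N[N:2]1[C@H:4](O)[O:9][C@H:7]1N`, N2-C4 and C7-O9, while C4-O9 and C7-N2 each drop to a single bond. The steps classed with this one are steps that start from two molecules, taken from a public data set and computed anew; they share one pattern of bonds with it: a carbon-nitrogen bond forms, a carbon-oxygen bond forms, a carbon-nitrogen double bond becomes a single bond and a carbon-oxygen double bond becomes a single bond. The sorting looks at the changing bonds and at which of them share an atom, at nothing beyond in the molecules; the members hold up to 9 non-hydrogen atoms.

What are the two molecules? `[O:9]=[CH:4]O` is formic acid: C4 carries a hydrogen and a hydroxyl group beside its double bond to O9. In `N/[CH:7]=[N:2]/N` the double bond joins C7 to N2; C7 carries a hydrogen and an amino group, and N2 carries an amino group of its own.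

Which atom meets which? The carbon of each double bond meets the heteroatom of the other: C4 takes N2, and C7 takes O9. At the saddle point the reacting atoms form a ring of four atoms.

What is new in the product? `N[C@@H:7]1[O:9][C@@H:4](O)[N:2]1N` has a saturated four-membered ring in which O9 and N2 each bridge C4 and C7. C4 now bears its hydrogen and hydroxyl group along with its single bonds to N2 and O9, and C7 bears its hydrogen and amino group along with the same two ring neighbours. O9 is a ring oxygen between two carbons, and N2 is a ring nitrogen with its amino group.

Geometries from B3LYP-D3(BJ)/def2-SVP; on them electronic energies in the gas phase, barriers from the separated molecules. Between M06-2X/def2-TZVP and ωB97M-V/def2-TZVP this step's barrier moves by -2.0 kcal/mol: from 36.7 kcal/mol to 34.7 kcal/mol. Its class, 88 steps computed alike, has a median of -1.5 kcal/mol for that change, with eight of ten from -2.3 kcal/mol to -0.9 kcal/mol: this step lies inside that span. The barrier at ωB97M-V/def2-TZVP of a next step computed alike is estimated by its barrier at M06-2X/def2-TZVP with the class's median added, give or take 0.8 kcal/mol: the sum lay that near in eight of ten or more of the steps counted. Left as it stands, this step's 36.7 kcal/mol at M06-2X/def2-TZVP lies 2.0 kcal/mol from its barrier at ωB97M-V/def2-TZVP; the sum with the median, 35.2 kcal/mol, is 0.5 kcal/mol off, within the allowance. This step is itself among the 88 steps counted.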